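The forecaster had the drawn structures, the list of bonds that change, and the level and medium to aim at; it had no energy, no geometry and no bond order. The starting material is `CC(C)[CH2:2][C:4](O)(O)[OH:1]`, an isobutyl chain whose methylene carbon C2 is joined to C4, a carbon that carries three hydroxyl groups. One of these hydroxyl groups is O1 with its hydrogen H1. The products are `[O:1]=[C:4](O)O` and `CC(C)[CH3:2]`. To get there, H1 has to leave O1 and end up on C2, so O1-H1 breaks and C2-H1 forms. The carbon-carbon bond C4-C2 breaks as well, and C4-O1 rises to a double bond. The four atoms C4, O1, H1 and C2 make up the ring through which all of this has to pass.

The forecaster reasoned that a hydrogen handed over within so small a ring, with nothing else present to carry it, should be costly. It expected the oxygen-bound hydrogen to move like a proton toward a carbon that would be taking on carbanion character as the carbon-carbon bond stretched, and it thought that this would be the main electronic burden. Against that cost, the forecaster argued that the strong carbonyl bond being made should help, and that the lone pairs of the two remaining hydroxyl groups should stabilise the developing carbonyl carbon. The forecaster concluded that the barrier should lie above those of six-centre processes but below those of saturated four-centre eliminations. For the geometry it expected a carbon-carbon bond stretched a good way and a new bond from carbon to hydrogen that would still be long. The forecaster judged that the energy released and the heavy reorganisation needed should balance, so that the transition state would be central.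

Now to the optimised structures, starting with the carbon-carbon bond. In the starting material the calculation has a C4-C2 distance of 1.53 Å at the reactant end of the path. The saddle point shows a C4-C2 distance of 2.12 Å at the transition state. On this length, the forecast of 2.10 Å for C4-C2 was 0.02 Å too short, which counts as a hit.

The hydrogen comes next. It starts out on oxygen with an O1-H1 distance of 0.97 Å at the reactant end of the path, and the saddle point has an O1-H1 distance of 1.23 Å at the transition state. On the carbon side the same structure gives a C2-H1 distance of 1.46 Å, against a C2-H1 distance of 1.10 Å at the product end of the path. The blind forecast of 1.45 Å for C2-H1 at the transition state was 0.01 Å too short, which counts as a hit.

What moves at the top of the path can be read from the vibration there, which has a single imaginary frequency of 2199i cm-1. Within that mode, C2-H1 makes up 58% of the stretching of the three forming and breaking bonds in the imaginary mode, and O1-H1 makes up 42% of the stretching of the three forming and breaking bonds in the imaginary mode. For the carbon-carbon bond, C4-C2 makes up 0% of the stretching of the three forming and breaking bonds in the imaginary mode.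

How far each bond has come is a matter of bond orders, and the charges are IAO charges and the bond orders are of Wiberg's kind, in the IAO basis, at B3LYP-D3(BJ)/def2-SVP. By that count C4-C2 has made 62% of its change in bond order at the transition state, and O1-H1 has made 58% of its change in bond order. For the new bond to carbon, C2-H1 has made 31% of its change in bond order. The bond that becomes the carbonyl shows a C4-O1 bond order of 1.18. Over the whole set, on average the three forming and breaking bonds stand at 51% of their change in bond order. Regarding the place of the saddle point along the path, the blind forecast that the transition state would be central holds: the saddle point is central.

The charges on the two carbons can be set side by side. The calculation has C2 with a charge of -0.27 e at the reactant end of the path and C2 with a charge of -0.49 e at the transition state. Its neighbour appears as C4 with a charge of 0.58 e at the reactant end of the path and C4 with a charge of 0.68 e at the transition state.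

That leaves the energies, and here energies are given in electronic energy at ωB97M-V/def2-TZVP//B3LYP-D3(BJ)/def2-SVP in the gas phase, unless something else is named, and a barrier is counted from the minimum at the reactant end of the path. From one end of the path to the other, the computed result is a reaction energy of -8.3 kcal/mol in electronic energy between the minima at the two ends of the path at ωB97M-V/def2-TZVP//B3LYP-D3(BJ)/def2-SVP in the gas phase. The climb to the four-membered ring comes out as a barrier of 76.4 kcal/mol in electronic energy above the minimum at the reactant end of the path at ωB97M-V/def2-TZVP//B3LYP-D3(BJ)/def2-SVP in the gas phase. As to that height, the blind forecast of 58.0 kcal/mol for the barrier in electronic energy above the minimum at the reactant end of the path at ωB97M-V/def2-TZVP//B3LYP-D3(BJ)/def2-SVP in the gas phase was 18.4 kcal/mol too low.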